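The exam question asks what the barrier of the step `C[S:4](C)=O.CC(C)[C:6](=[O:7])[O:9][OH:8]>>C[S:4](C)(=O)=[O:8].CC(C)[C:6]([OH:7])=[O:9]` is, given that one saddle point can be quoted as several different numbers.

Two bonds form, S4-O8 and H8-O7, and two break, O8-H8 and O8-O9. Oxygen O8 leaves the peroxide unit and ends on S4, which carries two methyl groups and one oxygen on the left and two methyl groups and two oxygens on the right. Hydrogen H8 leaves O8 and ends on O7. The carbon C6 keeps its isopropyl group and both of its oxygens, but the drawing exchanges their roles: C6-O7 drops to a single bond, and O9-C6 rises to a double bond.

As drawn, from left to right, this step is an oxidation of a sulfoxide to a sulfone by a peracid.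

Three questions are open. How high does the saddle point stand? What number does each kind of energy give for it? How far does that number move at other levels of theory on the same geometries, and in continuum media?

What follows is electronic energy at ωB97M-V/def2-TZVP on geometries from B3LYP-D3(BJ)/def2-SVP in the gas phase wherever nothing else is named, with each barrier counted from the separated molecules. On that footing, the calculation finds a barrier of 17.8 kcal/mol in electronic energy above the separated molecules at ωB97M-V/def2-TZVP//B3LYP-D3(BJ)/def2-SVP in the gas phase.

The kinds of energy come next. Zero-point energy is the vibrational energy that a molecule retains even in its lowest vibrational state. With that term, the same saddle point has a barrier of 17.8 kcal/mol in electronic energy with zero-point energy above the separated molecules at ωB97M-V/def2-TZVP//B3LYP-D3(BJ)/def2-SVP in the gas phase. The enthalpy gives a barrier of 17.8 kcal/mol in enthalpy above the separated molecules at ωB97M-V/def2-TZVP//B3LYP-D3(BJ)/def2-SVP in the gas phase. Free energy brings a barrier of 28.6 kcal/mol in free energy (harmonic, 1 atm) above the separated molecules at ωB97M-V/def2-TZVP//B3LYP-D3(BJ)/def2-SVP in the gas phase. The treatment of the low modes brings a barrier of 30.1 kcal/mol in free energy (low modes after Grimme, 1 atm) above the separated molecules at ωB97M-V/def2-TZVP//B3LYP-D3(BJ)/def2-SVP in the gas phase. At the other standard state, the harmonic treatment has a barrier of 26.7 kcal/mol in free energy (harmonic, 1 M) above the separated molecules at ωB97M-V/def2-TZVP//B3LYP-D3(BJ)/def2-SVP in the gas phase. The low-mode treatment at that standard state has a barrier of 28.2 kcal/mol in free energy (low modes after Grimme, 1 M) above the separated molecules at ωB97M-V/def2-TZVP//B3LYP-D3(BJ)/def2-SVP in the gas phase.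

Now the same geometries go to other levels of theory. Side by side, the barrier in electronic energy above the separated molecules in the gas phase, always with the saddle point and the minima on both sides as optimised at B3LYP-D3(BJ)/def2-SVP, comes to 5.9 kcal/mol at B3LYP-D3(BJ)/def2-SVP, 19.7 kcal/mol at M06-2X/6-311+G(d,p), 17.0 kcal/mol at ωB97X-D/def2-TZVP and 17.8 kcal/mol at ωB97M-V/def2-TZVP. Against the geometry's own level, in electronic energy in the gas phase, the change from B3LYP-D3(BJ)/def2-SVP to M06-2X/6-311+G(d,p)//B3LYP-D3(BJ)/def2-SVP raises the barrier, counted from the separated molecules, by 13.8 kcal/mol. Beside this, in electronic energy in the gas phase, the change from B3LYP-D3(BJ)/def2-SVP to ωB97X-D/def2-TZVP//B3LYP-D3(BJ)/def2-SVP raises the barrier, counted from the separated molecules, by 11.1 kcal/mol.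

Continuum media come last, one solvent at a time. To begin, going from the gas phase to a conductor-like polarizable continuum model of acetonitrile at B3LYP-D3(BJ)/def2-SVP, in electronic energy, moves the barrier, counted from the separated molecules, by 0.3 kcal/mol, which counts as about the same, and going from the gas phase to the SMD (solvation model based on density) continuum model of acetonitrile at B3LYP-D3(BJ)/def2-SVP, in electronic energy, moves the barrier, counted from the separated molecules, by 1.0 kcal/mol, which counts as about the same. Then going from the gas phase to a conductor-like polarizable continuum model of toluene at B3LYP-D3(BJ)/def2-SVP, in electronic energy, moves the barrier, counted from the separated molecules, by 0.1 kcal/mol, which counts as about the same, and going from the gas phase to the SMD (solvation model based on density) continuum model of toluene at B3LYP-D3(BJ)/def2-SVP, in electronic energy, moves the barrier, counted from the separated molecules, by 0.8 kcal/mol, which counts as about the same.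

The path has a reaction energy of -80.2 kcal/mol in electronic energy between the minima at the two ends of the path at ωB97M-V/def2-TZVP//B3LYP-D3(BJ)/def2-SVP in the gas phase. The geometry's own level gives a reaction energy of -66.1 kcal/mol in electronic energy between the minima at the two ends of the path at B3LYP-D3(BJ)/def2-SVP in the gas phase.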